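Both partners can be read from the drawings. The diene `Cl[C:6]1=[CH:7][CH:5]=[CH:3]C1` is a five-membered ring. Its conjugated chain runs C6, C7, C5, C3, chlorine sits on the terminal carbon C6, and one methylene group joins C6 to C3. The aldehyde `FC(F)(F)[CH:8]=[O:9]` has a trifluoromethyl group on C8, which is doubly bonded to O9.

Which bonds can be made? The carbonyl group can add across the two ends of the chain in two orientations. In the meta connection C3-C8 forms and C6-O9 forms, and oxygen ends up on the carbon that bears chlorine, as in `FC(F)(F)[C@@H:8]1[O:9][C@@:6]2(Cl)[CH:7]=[CH:5][C@@H:3]1C2`. In the ortho connection C6-C8 forms and C3-O9 forms, which puts the carbon with the trifluoromethyl group next to chlorine, as in `FC(F)(F)[C@@H]1O[C@@H]2C=C[C@@]1(Cl)C2`. Each connection has an endo and an exo variant, and the reacting atoms form a ring of six atoms at every transition state. That makes four paths from the same two molecules.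

What would one expect from the structures alone? The forecaster reasoned that chlorine on C6 would push lone-pair density along the chain and make C3 the most nucleophilic carbon. It reasoned that C8 should be the most electrophilic site of the aldehyde, so that the pairing of C3 with C8 should be the best matched one. The forecaster argued that the ortho connection would press the two largest groups against each other at the new bond, so both ortho barriers should lie above both meta barriers. The forecaster thought that the trifluoromethyl group would only repel the diene in the endo arrangement, so exo should lie below endo within each connection.

For the energies, the level is ωB97M-V/def2-TZVP//B3LYP-D3(BJ)/def2-SVP in the gas phase and the energies are given in electronic energy, unless something else is named; a barrier is counted from the separated molecules. On the order of the four barriers, the blind forecast that the barriers would rise in the order the exo meta path, the endo meta path, the exo ortho path and the endo ortho path does not hold: in rising order of the barrier in electronic energy above the separated molecules at ωB97M-V/def2-TZVP//B3LYP-D3(BJ)/def2-SVP in the gas phase: the endo meta path, 10.3 kcal/mol; the exo meta path, 12.2 kcal/mol, and the endo ortho path, 12.4 kcal/mol, about the same; the exo ortho path, 16.5 kcal/mol.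

How wide is the gap between the two meta variants? In the calculation the barrier in electronic energy above the separated molecules at ωB97M-V/def2-TZVP//B3LYP-D3(BJ)/def2-SVP in the gas phase of the exo meta path lies 1.9 kcal/mol above that of the endo meta path. As a verdict, the endo meta path is favoured over the exo meta path, of the paths computed.

What do the saddle points look like? The new bonds stand at 1.93 Å for C3-C8 and 2.22 Å for C6-O9 at the transition state of the exo meta path. The optimised structure of its partner has 1.92 Å for C3-C8 and 2.21 Å for C6-O9 at the transition state of the endo meta path. The ortho connection has 1.98 Å for C6-C8 and 2.10 Å for C3-O9 at the transition state of the endo ortho path, and its other variant has 2.05 Å for C6-C8 and 2.06 Å for C3-O9 at the transition state of the exo ortho path.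

How far have the bonds come? Here by bond order is meant the Wiberg bond order in the IAO basis, by charge the IAO charge, at B3LYP-D3(BJ)/def2-SVP. In the first meta variant C3-C8 is further along than C6-O9 at the transition state of the exo meta path, and at the transition state of the endo meta path, C3-C8 is further along than C6-O9. Along the reaction coordinate, the transition state is central in all four paths.

Where does the charge sit on the carbonyl oxygen? The four values come out as follows, in rising order of the charge on O9 at the transition state: the endo meta path, -0.48 e, and the exo meta path, -0.48 e, about the same; the endo ortho path, -0.45 e, and the exo ortho path, -0.44 e, about the same.

Does the charge on O9 go along with the barrier?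

Among the four paths, in every pair that differs in both, the lower barrier in electronic energy above the separated molecules at ωB97M-V/def2-TZVP//B3LYP-D3(BJ)/def2-SVP in the gas phase goes with the more negative charge on O9 at the transition state; in two further pairs the barrier differs though that charge does not.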